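Student: In the step `C[Si](C)(C)[N:2]=[N+:3]=[N-:5].O=C(C(F)(F)F)[CH:1]=[CH2:8]>>C[Si](C)(C)[N:2]1[N:3]=[N:5][C@H:1](C(=O)C(F)(F)F)[CH2:8]1`, how high is the barrier, and how far have the new bonds come at the transition state?

Tutor: The first thing the forecaster thought was that the trifluoromethyl ketone on C1 would pull electron density out of the alkene. Keep that thought in mind while we read the drawing slowly. The step drawn here, read from left to right, is a 1,3-dipolar cycloaddition of an azide to an alkene. Partner A is `C[Si](C)(C)[N:2]=[N+:3]=[N-:5]`, which bears N2, N3 and N5, and partner B is `[CH2:8]=[CH:1]C(=O)C(F)(F)F`, which bears C1 and C8.

N2 is the nitrogen that carries the silyl group with its three methyl groups, N3 is the middle nitrogen of the chain, and N5 is its free end. On the other molecule, C8 is the methylene end of the double bond and C1 is the carbon that carries the ketone. Two bonds form in the drawing, N2-C8 and N5-C1, and the five atoms N2, N3, N5, C1 and C8 end up in one ring. N2-N3 drops to a single bond, and C8-C1 drops to a single bond as well.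

Now back to the forecaster. The forecaster expected the pull of the ketone to push the barrier down. It reasoned that N5-C1 would join the less nucleophilic end of the azide to the substituted carbon. It expected N2-C8 to be the shorter of the two forming bonds at the transition state and N5-C1 to be the longer one. The forecaster concluded that both forming bonds should be long and that the transition state should be early.

Let us open the calculation now, beginning with the geometry and leaving the energies for the end. Where does the bond between the silyl-bearing nitrogen and the methylene end stand? The new ring has N2-C8 at 1.47 Å at the product end of the path, and the path passes through N2-C8 at 1.90 Å at the transition state on the way. The forecast of 2.15 Å for N2-C8 is 0.25 Å longer than the calculated value.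

And what about the bond at the other end of the azide, from N5 to the carbon with the ketone? The calculation has N5-C1 at 1.51 Å at the product end of the path and N5-C1 at 2.35 Å at the transition state. The forecast of 2.40 Å for N5-C1 is 0.05 Å longer than the calculated value and counts as a hit.

Lengths tell one part of the story, and a second measure helps. The charges are IAO charges and the bond orders are of Wiberg's kind, in the IAO basis, at B3LYP-D3(BJ)/def2-SVP. The two forming bonds carry a bond order of 0.50 for N2-C8 at the transition state and a bond order of 0.27 for N5-C1. The bonds already present show a bond order of 1.42 for N2-N3, a bond order of 1.40 for C8-C1 and a bond order of 2.17 for N3-N5. N2-C8 has covered 51% of the way to its product bond order, and N5-C1 has covered 27% of the way to its product bond order. On average the two forming bonds stand at 39% of their change in bond order. The blind forecast that the transition state would be early holds: this is an early transition state.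

That leaves the energies, and one convention comes with them. Unless the sentence names something else, read every energy as electronic energy at ωB97M-V/def2-TZVP on geometries from B3LYP-D3(BJ)/def2-SVP in the gas phase and every barrier as measured from the complex of the two partners. For the frontier orbitals, the gap from the HOMO of partner B to the LUMO of partner A at B3LYP-D3(BJ)/def2-SVP, 7.9 eV, is larger than the gap from the HOMO of partner A to the LUMO of partner B at B3LYP-D3(BJ)/def2-SVP, 4.4 eV.

What does it cost to bring the two molecules into these shapes? The electronic distortion energy of partner A at B3LYP-D3(BJ)/def2-SVP in the gas phase, 20.5 kcal/mol, is larger than that of partner B, 10.3 kcal/mol. The 20.5 kcal/mol of electronic energy to distort partner A, the 10.3 kcal/mol of electronic energy to distort partner B and the electronic interaction energy of -22.2 kcal/mol between them add up to the barrier of 8.6 kcal/mol in electronic energy above the separated molecules at B3LYP-D3(BJ)/def2-SVP in the gas phase.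

What separates the two ends of the path? The step comes with a -14.4 kcal/mol reaction energy in electronic energy between the minima at the two ends of the path at ωB97M-V/def2-TZVP//B3LYP-D3(BJ)/def2-SVP in the gas phase.

Now for the number you asked about. The step has a barrier that comes to 20.9 kcal/mol in electronic energy above the complex of the two partners at ωB97M-V/def2-TZVP//B3LYP-D3(BJ)/def2-SVP in the gas phase. The blind forecast of 15.5 kcal/mol for the barrier in electronic energy above the complex of the two partners at ωB97M-V/def2-TZVP//B3LYP-D3(BJ)/def2-SVP in the gas phase lies 5.4 kcal/mol under the calculated value.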